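Student: In `N[CH:4]([OH:5])/C=C/O`, how does molecular hydrogen leave, and which of the bonds gives way at what point on the path?

Tutor: Start with what the drawing tells you. C4 is the carbon at the centre of the event. It carries four things: an amino group, the hydroxyl oxygen O5, the hydrogen H4, and a vinyl chain that ends in a second hydroxyl group. That distant hydroxyl group is bonded to none of the reacting atoms. O5 carries the hydrogen H5. The labelled reaction is `N[CH:4](/C=C/O)[OH:5]>>N[C:4](/C=C/O)=[O:5].[H][H]`, and the products are `NC(=O)/C=C/O` and `[H][H]`.

Now list the changes. C4-H4 breaks. O5-H5 breaks. H5-H4 forms. C4-O5 rises to a double bond. The four atoms C4, O5, H5 and H4 are joined in a row in the reactant, so the new link between the two hydrogens closes a ring of four atoms at the transition state.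

What would one expect from the structures alone? A forecaster who saw no number reasoned that the two hydrogens would have to come close while still tied to carbon and oxygen. It reasoned that a cyclic arrangement of four atoms would force awkward angles, so the barrier should be costly. The forecaster thought that the amino group and the vinyl group would ease the cost somewhat by supporting the developing carbonyl. On the sequence, the forecaster judged the bond from oxygen to hydrogen to be the stronger one, and it thought the hydrogen on a carbon between two heteroatoms would be hydridic. C4-H4 was therefore expected to stretch ahead of the making of H5-H4. The forecaster expected a transition state lying late, with the hydrogen molecule largely made. The path should pass through its one transition state with no resting place on the way.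

Let us walk the path. Two conventions come ahead of any number: the level is B3LYP-D3(BJ)/def2-SVP in the gas phase and the energies are given in electronic energy, unless something else is named; a barrier is counted from the minimum at the reactant end of the path; and bond orders are Wiberg bond orders in the IAO basis.

Look at the start of the stretch, and ask where the two hydrogens stand relative to each other and to their old partners: at 3% of the stretch of the path in which the bonds change the electronic energy at B3LYP-D3(BJ)/def2-SVP in the gas phase is 23.7 kcal/mol above the minimum at the reactant end of the path, with H5-H4 at 1.71 Å (bond order 0.01), C4-H4 at 1.37 Å (0.79), O5-H5 at 0.97 Å (0.83).

Next, keep your eye on the same three bonds further on, near the top of the climb: at 49% of that stretch the energy is 57.4 kcal/mol, with H5-H4 at 1.38 Å (bond order 0.15), C4-H4 at 1.88 Å (0.36), O5-H5 at 1.04 Å (0.62).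

Where is the top itself? In the calculation, the transition state lies at 59% of the stretch of the path in which the bonds change. Regarding that position, the blind forecast that the transition state would be late does not hold: judged by how far the bond changes have come, the transition state is central.

Which bond is how far along there? The bond orders say that at the transition state, H5-H4 is less advanced than C4-H4. Over the whole path, C4-H4 reaches half of its change at 40% of the stretch of the path in which the bonds change, and H5-H4 reaches half of its change at 68% of that stretch. As for the sequence, the blind forecast that C4-H4 would change before H5-H4 along the path holds: along the path C4-H4 changes before H5-H4.

Does the path pause anywhere? The forecast that the path would run in one stage holds: the path has a single stage.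

Finally the height. The path's own top amounts to a 60.0 kcal/mol barrier in electronic energy above the minimum at the reactant end of the path at B3LYP-D3(BJ)/def2-SVP in the gas phase. A single-point energy on the same geometries yields a 67.0 kcal/mol barrier in electronic energy above the minimum at the reactant end of the path at ωB97M-V/def2-TZVP//B3LYP-D3(BJ)/def2-SVP in the gas phase. On the height: the blind forecast of 75.0 kcal/mol for the barrier in electronic energy above the minimum at the reactant end of the path at B3LYP-D3(BJ)/def2-SVP in the gas phase came out 15.0 kcal/mol too high.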